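`O=[S:8]1CCC1.Fc1cc(F)cc([C:7](=[O:6])[O:4][OH:3])c1`

Notes to self, sulfoxide plus peracid. Sulfur S8 sits in a four-membered ring with three carbons, is bonded to two of those carbons, and already carries one oxygen. In the other molecule everything happens at the peroxy end: C7 holds the carbonyl oxygen O6 and is singly bonded to O4, O4 is bonded to O3, and O3 carries H3. C7 also stands on a benzene ring with two fluorine atoms, both meta to C7. The step as drawn:

`O=[S:8]1CCC1.Fc1cc(F)cc([C:7](=[O:6])[O:4][OH:3])c1>>O=[S:8]1(=[O:3])CCC1.Fc1cc(F)cc([C:7]([OH:6])=[O:4])c1`

Read across the arrow. Two bonds form, S8-O3 and H3-O6, and two break, O3-H3 and O3-O4. In the drawing, O4-C7 rises to a double bond and C7-O6 drops to a single bond. O3 ends up on sulfur and H3 ends up on O6, so the peracid comes out as a carboxylic acid, and the ring on sulfur stays intact.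

The step drawn here, read from left to right, is an oxidation of a sulfoxide to a sulfone by a peracid. The barrier is computed for the neutral sulfoxide and the neutral peracid in the gas phase, so it gives no rate, and this step alone does not show how a sulfoxide compares with its sulfide.

The saddle point and the minima on both sides were optimised at B3LYP-D3(BJ)/def2-SVP, and each of the two other levels here is a single point on those geometries. What stays open? How high is the barrier at each level, and how far apart do the levels put it? And what does each level say about the reaction energy?

Convention first: unless something else is named, an energy here is an electronic energy at B3LYP-D3(BJ)/def2-SVP in the gas phase and a barrier is counted from the separated molecules.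

Take the shifts before the barriers, starting with the level that swaps only the basis set, where in electronic energy in the gas phase, the change from B3LYP-D3(BJ)/def2-SVP to B3LYP-D3(BJ)/6-31G(d)//B3LYP-D3(BJ)/def2-SVP moves the barrier, counted from the separated molecules, by 0.8 kcal/mol: the two values count as about the same. Then comes the level that swaps both the functional and the basis set, and there in electronic energy in the gas phase, the change from B3LYP-D3(BJ)/def2-SVP to ωB97M-V/def2-TZVP//B3LYP-D3(BJ)/def2-SVP raises the barrier, counted from the separated molecules, by 11.7 kcal/mol.

And the barriers themselves, for this one saddle point? Keeping the structures of the saddle point and of the minima on both sides as B3LYP-D3(BJ)/def2-SVP gave them, the barrier in electronic energy above the separated molecules in the gas phase is 4.5 kcal/mol at B3LYP-D3(BJ)/def2-SVP, 3.7 kcal/mol at B3LYP-D3(BJ)/6-31G(d) and 16.2 kcal/mol at ωB97M-V/def2-TZVP.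

Now the reaction energies, in the same order of levels, from the sulfoxide and the peracid over to the sulfone and the acid. For the geometry's own level the calculation finds a reaction energy that comes to -52.0 kcal/mol between the separate, relaxed molecules of the two sides, in electronic energy at B3LYP-D3(BJ)/def2-SVP in the gas phase. Next in the notes stands a reaction energy that comes to -54.2 kcal/mol between the separate, relaxed molecules of the two sides, in electronic energy at B3LYP-D3(BJ)/6-31G(d)//B3LYP-D3(BJ)/def2-SVP in the gas phase. The third value is a reaction energy that comes to -70.3 kcal/mol between the separate, relaxed molecules of the two sides, in electronic energy at ωB97M-V/def2-TZVP//B3LYP-D3(BJ)/def2-SVP in the gas phase.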